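`C[C:1]#[N+:9][C-:6](c1ccc(C#N)cc1)[CH:7]=[CH2:3]`

What happens to the barrier of this ring closure when the group on C6 changes from methoxy to 4-cyanophenyl? Drawn out, the 4-cyanophenyl member is `C[C:1]#[N+:9][C-:6](c1ccc(C#N)cc1)[CH:7]=[CH2:3]>>C[C:1]1=[N:9][C:6](c2ccc(C#N)cc2)=[CH:7][CH2:3]1` and the methoxy member is `CO[C-:6]([CH:7]=[CH2:3])[N+:9]#[C:1]C>>CO[C:6]1=[CH:7][CH2:3][C:1](C)=[N:9]1`.

Reading the structures, both members have the same chain. C1 carries a methyl group and is triply bonded to N9, and N9 is bonded to C6. C6 then carries the varied group and the two-carbon arm, C7 and C3. N9 bears the formal positive charge, C6 the formal negative charge. C1-C3 forms. C6-C7 rises to a double bond, C1-N9 drops to a double bond, and C7-C3 drops to a single bond. Each product as drawn holds a five-membered ring.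

The varied group sits directly on C6, a reacting atom, and C6 stands two bonds from C1 and two bonds from C3. Open questions for these notes: does the swap move the barrier, and in which direction? How long is the new bond at each saddle point? Where on the path do the two saddle points sit? Where does each step end?

Barrier now. Unless something else is named, an energy here is an electronic energy at ωB97M-V/def2-TZVP on geometries from B3LYP-D3(BJ)/def2-SVP in the gas phase, and a barrier is counted from the reactant at its lowest located minimum. For the swap itself, the calculation finds that going from the methoxy member to the 4-cyanophenyl member raises the barrier in electronic energy above the reactant at its lowest located minimum at ωB97M-V/def2-TZVP//B3LYP-D3(BJ)/def2-SVP in the gas phase by 1.1 kcal/mol, from 7.8 kcal/mol to 8.9 kcal/mol.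

On to the saddle points, starting with the one bond that forms, C1-C3. How long is it in each member? C1-C3 at the transition state of the methoxy member, 2.47 Å, is longer than that bond at the transition state of the 4-cyanophenyl member, 2.42 Å.

A convention for any talk of bond change: bond orders are Wiberg bond orders in the IAO basis, at B3LYP-D3(BJ)/def2-SVP. Where along the path do the two saddle points sit? In the calculation, the transition state is early in both members.

Then the far end of the step, the two closed rings. For these, the reaction energy in electronic energy between the separate, relaxed molecules of the two sides at ωB97M-V/def2-TZVP//B3LYP-D3(BJ)/def2-SVP in the gas phase for the methoxy member, -54.4 kcal/mol, is lower than that for the 4-cyanophenyl member, -52.1 kcal/mol.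

Back at the barriers for a final line, the barrier in electronic energy above the reactant at its lowest located minimum at B3LYP-D3(BJ)/def2-SVP in the gas phase for the methoxy member, 10.1 kcal/mol, is lower than that for the 4-cyanophenyl member, 11.6 kcal/mol.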